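`CC(C)C[C:3]1=[C:4](C)[CH2:8][O:6][C:9](=O)[CH2:1]1`

Which bonds have to be made and broken here? Look for C1-C9, C8-O6, C1-C3, C4-C8, O6-C9 and C3-C4 in the reaction as drawn: `CC(C)C[C:3]1=[C:4](C)[CH2:8][O:6][C:9](=O)[CH2:1]1>>CC(C)C[C:3]([C:4](C)=[CH2:8])=[CH2:1].O=[C:9]=[O:6]`. The step drawn here, read from left to right, is a retro-hetero-Diels-Alder loss of carbon dioxide from a 3,6-dihydro-2-pyranone to a diene.

What is the reactant? It is `C[C:4]1=[C:3](CC(C)C)[CH2:1][C:9](=O)[O:6][CH2:8]1`, a six-membered ring with one oxygen atom in it. Go round that ring and you meet C3, C4, C8, O6, C9 and C1, and then C3 again.

What does each atom carry? C3 and C4 share the double bond of the ring. C3 bears an isobutyl group, and C4 bears a methyl group. C8 is a methylene carbon between C4 and O6, and C1 is a methylene carbon between C9 and C3. O6 is the ring oxygen, bonded to C8 and to C9. C9 is the carbonyl carbon of the ester group, and its oxygen outside the ring keeps its double bond to C9 throughout.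

Now the changes. Every bond of the ring has a part in them: two break, and four change their order. C1-C9 breaks, and C8-O6 breaks. These two flank O6-C9, which rises to a double bond. On the far side of the ring, C3-C4 drops to a single bond. Its two neighbours change the other way: C1-C3 rises to a double bond, and C4-C8 rises to a double bond.

What do you have at the end? The ring is gone. C9 now bears two double bonds to oxygen in `O=C=O`. The open chain `[CH2:8]=[C:4](C)[C:3](=[CH2:1])CC(C)C` is a diene with methylene ends at C1 and C8, and its two inner carbons, C3 and C4, still bear the isobutyl group and the methyl group.

Counted from the reactant at its lowest located minimum; in this class one molecule passes through the saddle point; all at B3LYP-D3(BJ)/def2-SVP in the gas phase, the geometries and harmonic frequencies too. Zero-point energy is what a molecule's vibrations keep at absolute zero; a barrier takes in its change from starting point to saddle point. A correction of -2.3 kcal/mol leads from 40.0 kcal/mol in electronic energy to 37.7 kcal/mol with zero-point energy. Over 491 counted reactions of the class: a median of -2.5 kcal/mol, -2.8 kcal/mol to -2.1 kcal/mol for four in five. For a further reaction of the class: its electronic barrier less 2.5 kcal/mol, margin 0.4 kcal/mol: enough in at least four of five counted reactions. For this reaction the median correction gives 37.5 kcal/mol, the computed barrier 37.7 kcal/mol: a gap of 0.2 kcal/mol, inside the margin.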